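In `C/[N+:6]([CH2-:7])=[CH:1]/[C:2](C)=O.COCC[C:5]#[CH:9]>>COCC[C:5]1=[CH:9][C@H:1]([C:2](C)=O)[N:6](C)[CH2:7]1`, the left-hand molecule carries a carbonyl group on C1 and a methyl group on N6. C7, also bonded to N6, is a methylene end with the formal negative charge, and N6 holds the formal positive charge. On the alkyne, C5 bears a chain that ends in a methoxy group, and C9 bears only hydrogen.

The step drawn here, read from left to right, is a 1,3-dipolar cycloaddition of an azomethine ylide to an alkyne.

Which bonds have to form? C1-C9 and C7-C5 are the two new bonds, and they close a five-membered ring that contains N6. C9-C5, triple in the alkyne, is double in the product, and C1-N6, double in the ylide, becomes single.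

Where do the structures come from, and what shape does the saddle point have? The saddle point and the minima on both sides were optimised at B3LYP-D3(BJ)/def2-SVP, and in the transition state the carbonyl group is s-cis to the reacting C1-N6 double bond. Every other level named here is a single point on those structures. Three questions remain open. How high is the barrier at each level, what is the reaction energy there, and how far does each level stand from the geometry's own?

What does the geometry's own level give? What follows is electronic energy at B3LYP-D3(BJ)/def2-SVP in the gas phase, with each barrier counted from the separated molecules, wherever nothing else is named. In the calculation the step carries a 4.1 kcal/mol barrier at B3LYP-D3(BJ)/def2-SVP in the gas phase, in electronic energy, above the separated molecules. Computed for the whole step is a reaction energy of -68.0 kcal/mol at B3LYP-D3(BJ)/def2-SVP in the gas phase, in electronic energy, between the separate, relaxed molecules of the two sides.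

What comes of a switch to M06-2X/6-311+G(d,p)? Here the step carries a 7.3 kcal/mol barrier at M06-2X/6-311+G(d,p)//B3LYP-D3(BJ)/def2-SVP in the gas phase, in electronic energy, above the separated molecules. The whole step comes out with a reaction energy of -66.7 kcal/mol at M06-2X/6-311+G(d,p)//B3LYP-D3(BJ)/def2-SVP in the gas phase, in electronic energy, between the separate, relaxed molecules of the two sides. Set against B3LYP-D3(BJ)/def2-SVP, M06-2X/6-311+G(d,p)//B3LYP-D3(BJ)/def2-SVP raises the barrier, counted from the separated molecules, by 3.2 kcal/mol; both barriers are in electronic energy in the gas phase.

And with the basis set changed, at M06-2X/def2-TZVP? The same saddle point now stands at a 9.1 kcal/mol barrier at M06-2X/def2-TZVP//B3LYP-D3(BJ)/def2-SVP in the gas phase, in electronic energy, above the separated molecules. For the whole step the calculation has a reaction energy of -64.4 kcal/mol at M06-2X/def2-TZVP//B3LYP-D3(BJ)/def2-SVP in the gas phase, in electronic energy, between the separate, relaxed molecules of the two sides. Set against B3LYP-D3(BJ)/def2-SVP, M06-2X/def2-TZVP//B3LYP-D3(BJ)/def2-SVP raises the barrier, counted from the separated molecules, by 5.0 kcal/mol; both barriers are in electronic energy in the gas phase.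

The remaining level, ωB97M-V/def2-TZVP, brings in another functional. What does it give on these structures? The saddle point stands at an 8.5 kcal/mol barrier at ωB97M-V/def2-TZVP//B3LYP-D3(BJ)/def2-SVP in the gas phase, in electronic energy, above the separated molecules. The whole step comes to a reaction energy of -69.7 kcal/mol at ωB97M-V/def2-TZVP//B3LYP-D3(BJ)/def2-SVP in the gas phase, in electronic energy, between the separate, relaxed molecules of the two sides. Set against B3LYP-D3(BJ)/def2-SVP, ωB97M-V/def2-TZVP//B3LYP-D3(BJ)/def2-SVP raises the barrier, counted from the separated molecules, by 4.4 kcal/mol; both barriers are in electronic energy in the gas phase.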